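Notes to self on `C=[C:7]1[C:5](N)=[N:6]O[C@@H:9]1C>>C=[C:7]=[C:5](N)[N:6]1O[C@@H:9]1C`, read off the drawing before any numbers.

The reactant `C=[C:7]1[C:5](N)=[N:6]O[C@@H:9]1C` is a five-membered ring of C7, C5, N6, the ring oxygen and C9. C7 carries a methylene group outside the ring through a double bond. C5 carries an amino group and is doubly bonded to N6. C9 is the stereocentre; it has a methyl group and sits between the ring oxygen and C7. In the product `C=[C:7]=[C:5](N)[N:6]1O[C@@H:9]1C` the five-membered ring is gone. There C9, N6 and the oxygen make a three-membered ring, and the methylene carbon, C7 and C5 stand in a row of two cumulated double bonds, with the amino group and N6 both on C5.

So the bookkeeping is short. C9-N6 forms. C9-C7 breaks. C5-C7 rises to a double bond, and C5-N6 drops to a single bond. C9 changes its partner from C7 to N6, and the four reacting atoms C9, C7, C5 and N6 make up a four-membered ring at the saddle point. The oxygen keeps both of its neighbours in both drawings.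

Questions for the saddle point: how long are the two bonds at C9 there? Which of them has made the larger share of its change? Does C9 carry charge while it sits between C7 and N6?

For the geometry, the calculation gives C9-N6 at 2.00 Å and C9-C7 at 2.65 Å at the transition state.

A note on terms: by bond order is meant the Wiberg bond order in the IAO basis, by charge the IAO charge, at B3LYP-D3(BJ)/def2-SVP on the data set's geometries. The calculation gives C9-N6 with a bond order of 0.49 at the transition state and C9-C7 with a bond order of 0.11. On the comparison of the two: C9-C7 is further along than C9-N6 at the transition state. As shares, C9-N6 has made 50% of its change in bond order at the transition state, and C9-C7 has made 89% of its change in bond order. The two bonds inside the chain come out as C5-C7 with a bond order of 1.65 and C5-N6 with a bond order of 1.11. On the position of the saddle point, the transition state is late.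

For the charge question the calculation puts 0.19 e on C9 at the transition state, with -0.11 e on C7 and -0.25 e on N6.

Now the energies: how high is the climb, how do the two sides compare, and what does the way back cost? Convention for these notes: unless something else is named, an energy here is an electronic energy at B3LYP-D3/TZVP in the gas phase, and a barrier is counted from the reactant as the data set optimised it on its own. The RGD1 data set gives the energies, at B3LYP-D3/TZVP; ours, on the set's geometries, are the bond orders and charges, at B3LYP-D3(BJ)/def2-SVP; the set assigned the saddle point to this reaction with a trained classifier, and it reports no path followed from it at a DFT level. For the forward direction the calculation gives a barrier of 96.1 kcal/mol in electronic energy at B3LYP-D3/TZVP in the gas phase (above the reactant as the data set optimised it on its own). Comparing the two sides, it gives a reaction energy of 50.3 kcal/mol in electronic energy at B3LYP-D3/TZVP in the gas phase (between the molecules of the two sides, each as the data set optimised it on its own). For the back reaction it gives a 45.8 kcal/mol reverse barrier in electronic energy at B3LYP-D3/TZVP in the gas phase (above the product as the data set optimised it on its own).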